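Let us start from the board: `CC/[CH:5]=[N+:8](/C)[CH2-:1].C/[CH:2]=[CH:7]\C=O>>CC[C@H:5]1[N:8](C)[CH2:1][C@@H:2](C)[C@H:7]1C=O`.

The forecaster thought of a very electron-rich ylide meeting an alkene made electron-poor by its aldehyde group. It reasoned that the frontier gap between the two should be small.

The step drawn here, read from left to right, is a 1,3-dipolar cycloaddition of an azomethine ylide to an alkene.

Partner A is `[CH2-:1]/[N+:8](C)=[CH:5]\CC`, which bears C1, C5 and N8, and partner B is `C/[CH:2]=[CH:7]\C=O`, which bears C2 and C7.

Let us pause and read the drawing together. Partner A carries the ethyl group on C5 and has a plain methylene end at C1, with N8 between those two carbons and a methyl group on N8. Partner B carries the methyl group on C2 and the formyl group on C7. Two bonds form, C5-C7 and C1-C2. A ring of five atoms closes, running N8, C1, C2, C7, C5 and back to N8. C5-N8 drops to a single bond, and so does C7-C2.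

Back to the forecaster's line of thought. The forecaster expected a low barrier above the separated molecules from that small gap. The forecaster reasoned that C1 should carry the largest coefficient of the ylide's highest occupied orbital. It reasoned that C2 should carry the largest coefficient of the aldehyde's lowest vacant orbital. On those coefficients, C1-C2 should be the shorter of the two forming bonds at the saddle point. C5-C7 should be the longer one, since a smaller coefficient and the substituents at that end were expected to hold it back. The forecaster concluded that a low barrier and forming bonds still long should place the transition state early.

Now we put the forecast aside and take up the calculation, with the orbitals first. For partner A we write down the HOMO of partner A at -4.1 eV at B3LYP-D3(BJ)/def2-SVP and the LUMO of partner A at 0.0 eV at B3LYP-D3(BJ)/def2-SVP. For partner B we write down the HOMO of partner B at -6.9 eV at B3LYP-D3(BJ)/def2-SVP and the LUMO of partner B at -1.7 eV at B3LYP-D3(BJ)/def2-SVP. Pairing them across the two molecules, the gap from the HOMO of partner B to the LUMO of partner A at B3LYP-D3(BJ)/def2-SVP, 6.9 eV, is larger than the gap from the HOMO of partner A to the LUMO of partner B at B3LYP-D3(BJ)/def2-SVP, 2.4 eV.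

Next comes the geometry of the saddle point, which has a single imaginary frequency of 163i cm-1. Which atoms carry that motion? Of the stretching of the two forming bonds in the imaginary mode, C5-C7 makes up 19%, and of the stretching of the two forming bonds in the imaginary mode, C1-C2 makes up 81%.

We take the two forming bonds one at a time. The optimised structure has a C5-C7 distance of 2.75 Å at the transition state. The forecast of 2.50 Å for C5-C7 is 0.25 Å shorter than the calculated value. On the other side of the ring we read a C1-C2 distance of 2.47 Å. The forecast of 2.20 Å for C1-C2 is 0.27 Å shorter than the calculated value. For scale, the closed ring has a C5-C7 distance of 1.57 Å at the product end of the path and a C1-C2 distance of 1.56 Å.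

Now the height of the pass. What follows is electronic energy at ωB97M-V/def2-TZVP on geometries from B3LYP-D3(BJ)/def2-SVP in the gas phase, with each barrier counted from the separated molecules, wherever nothing else is named. Starting from the complex, the calculation gives a barrier of 2.1 kcal/mol in electronic energy above the complex of the two partners at ωB97M-V/def2-TZVP//B3LYP-D3(BJ)/def2-SVP in the gas phase. Counted from the separated molecules, the same saddle point comes out with a barrier of -4.5 kcal/mol in electronic energy above the separated molecules at ωB97M-V/def2-TZVP//B3LYP-D3(BJ)/def2-SVP in the gas phase. The blind forecast of 5.0 kcal/mol for the barrier in electronic energy above the separated molecules at ωB97M-V/def2-TZVP//B3LYP-D3(BJ)/def2-SVP in the gas phase lies 9.5 kcal/mol over the calculated value. The separated molecules first bind to a complex that lies 6.6 kcal/mol below them; the saddle point lies above that complex and below the separated molecules: hence the minus sign. For the whole step we note a reaction energy that comes to -69.3 kcal/mol in electronic energy between the separate, relaxed molecules of the two sides at ωB97M-V/def2-TZVP//B3LYP-D3(BJ)/def2-SVP in the gas phase.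

That leaves the look of the saddle point, and for this we need one more convention. By bond order is meant the Wiberg bond order in the IAO basis, by charge the IAO charge, at B3LYP-D3(BJ)/def2-SVP. The new bonds appear with a bond order of 0.12 for C5-C7 at the transition state and a bond order of 0.25 for C1-C2. The bonds of the partners stand at a bond order of 1.40 for C5-N8, a bond order of 1.59 for C7-C2 and a bond order of 1.29 for C1-N8. Electrons have started to cross between the molecules as well: partner A has given up 0.22 e of charge at the transition state, and partner B has taken up 0.22 e of charge at the transition state. How far along the way does all this put the two new bonds? C5-C7 has covered 13% of the way to its product bond order at the transition state, and C1-C2 has covered 23% of the way to its product bond order. On average the two forming bonds stand at 18% of their change in bond order, and the calculation adds a synchronicity of 0.71 at the transition state. The blind forecast that the transition state would be early holds: the saddle point is early.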